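In the step `COc1ccc([C:7]2=[CH:6][C:4](=O)[CH2:8]2)cc1>>COc1ccc([C:7]([CH:6]=[C:4]=O)=[CH2:8])cc1`, which bonds change, where does the transition state lie between the two ends, and how high is the barrier?

The ring of the reactant has four members: C4, C6, C7 and C8. C4 is the carbonyl carbon and bears the ring's only oxygen. C6 carries one hydrogen, C8 is a methylene carbon, and C7 carries the para-methoxyphenyl group. That aryl group therefore sits next to both C6 and C8, and the carbonyl oxygen sits on C4, one end of the bond that has to go.

Comparing the two drawings settles the bookkeeping. C4-C8 breaks, and no new bond forms between separate atoms, so the ring opens to a chain. C6-C7 drops to a single bond. C4-C6 rises to a double bond, and C7-C8 rises to a double bond, which leaves C8 as a methylene end on C7.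

As drawn, from left to right, this step is an electrocyclic ring opening of a cyclobutenone to a vinylketene.

Three questions remain about the saddle point. How long is the breaking bond there? How far has each bond moved? How does charge sit on the two atoms that part?

By bond order is meant the Wiberg bond order in the IAO basis, by charge the IAO charge, at B3LYP-D3(BJ)/def2-SVP.

For the breaking bond, the optimised structures have a C4-C8 distance of 1.57 Å at the reactant end of the path and a C4-C8 distance of 2.12 Å at the transition state. The calculation assigns the saddle point C4-C8 with a bond order of 0.43, and C4-C8 stands at 57% of its change in bond order. Around this bond lie C4-C6 with a bond order of 1.36, C7-C8 with a bond order of 1.31 and C6-C7 with a bond order of 1.33. This is a central transition state, and along the path the bonds change in one stage.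

The two atoms that part begin with 0.37 e on C4 at the reactant end of the path and -0.31 e on C8. Next come 0.40 e on C4 at the transition state and -0.40 e on C8.

That leaves the energy: how high is the climb to this saddle point, and where does the step end? What follows is electronic energy at PBE0-D3(BJ)/def2-SVP on geometries from B3LYP-D3(BJ)/def2-SVP in the gas phase wherever nothing else is named, with each barrier counted from the reactant at its lowest located minimum. The ring opening has a barrier above the reactant at its lowest located minimum, in electronic energy at PBE0-D3(BJ)/def2-SVP//B3LYP-D3(BJ)/def2-SVP in the gas phase that comes to 28.3 kcal/mol. The step closes with a reaction energy between the reactant and the product, each at its lowest located minimum, in electronic energy at PBE0-D3(BJ)/def2-SVP//B3LYP-D3(BJ)/def2-SVP in the gas phase that comes to 6.6 kcal/mol.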